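`O=[C:2]1[CH:3]=[C:1](c2ccncc2)[C@H:8]1F`

C2-C8 has to break, and no new bond between two atoms has to be made: no atom leaves, none is added, and reactant and product are isomers. C2-C3 rises to a double bond. C1-C8 rises to a double bond. C3-C1 drops to a single bond. The whole change is written `O=[C:2]1[CH:3]=[C:1](c2ccncc2)[C@H:8]1F>>O=[C:2]=[CH:3]/[C:1](c1ccncc1)=[CH:8]/F`.

The reactant, `O=[C:2]1[CH:3]=[C:1](c2ccncc2)[C@H:8]1F`, is a four-membered carbon ring with a ketone at C2. The ring runs from C2 to C3, on to C1, on to C8 and back to C2. C2 carries the carbonyl oxygen. C3 carries one hydrogen. C1 carries a pyridine ring, joined through the ring carbon opposite the pyridine nitrogen. C8 carries one hydrogen and one fluorine, and it is the one stereocentre drawn in the molecule. The bond that breaks therefore joins the carbonyl carbon to the fluorine-bearing carbon, and the pyridine ring stands on a neighbour of that fluorine-bearing carbon.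

In the product, `O=[C:2]=[CH:3]/[C:1](=[CH:8]/F)c1ccncc1`, the four-membered ring is gone and the atoms lie in an open chain, in the order oxygen, C2, C3, C1, C8. The oxygen remains on C2, now the inner carbon of a cumulated oxygen-carbon-carbon unit. C3 keeps its hydrogen. The pyridine ring remains on C1. C8 is now the end of the chain and still holds its hydrogen and its fluorine. The stereocentre of the reactant has given way to a double bond of defined geometry, drawn with the fluorine on the same side as the pyridine ring.

For this reaction's class there is a card, counted over 30 reactions that we computed ourselves; as drawn, each is an electrocyclic ring opening of a cyclobutenone to a vinylketene, and each has a path that joins its two ends; all of them are computed here along the path that forms the new stereogenic double bond in the (Z) form, and start from a 4-fluorocyclobutenone with a group at position 3. The level is ωB97M-V/def2-TZVP//B3LYP-D3(BJ)/def2-SVP in the gas phase, the energies are electronic, and a barrier counts from the minimum at the reactant end of the path. The card's median barrier is 26.0 kcal/mol, and eight of ten of its barriers lie between 24.6 kcal/mol and 38.5 kcal/mol. As an estimate for a member left out, the median of the others has a mean absolute error of 3.0 kcal/mol; for 77% of the members it lies within two kcal/mol. This reaction's own estimate, made without it, is 26.0 kcal/mol. Its calculated barrier is 25.8 kcal/mol. That lies inside the span of the card's middle eight tenths. The estimate came out 0.2 kcal/mol too high, a miss smaller than the card's mean error of 3.0 kcal/mol. At the saddle point, for C2-C8 eight of ten of the card's reactions have 2.07 Å to 2.12 Å, the card estimates 2.10 Å, and the calculation gives 2.08 Å. Judged by how far the bond changes have come, the transition state is central.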